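`C[CH2:7][CH:3](O)[N:6](O)[CH:1]=O`

The question: the bonds C7-C1, C3-C7, N6-C1 and C3-N6 have to be made, broken or changed in `C[CH2:7][CH:3](O)[N:6](O)[CH:1]=O>>O/[N:6]=[CH:3]/O.C[CH2:7][CH:1]=O`; what happens to each of them, and what barrier does the step carry? In this step a carbon-carbon bond forms, a carbon-carbon bond breaks, a carbon-nitrogen bond breaks and a carbon-nitrogen single bond becomes a double bond; the steps of its class, steps that start from one molecule, taken from two public data sets and computed anew, all share this pattern of bonds between the same elements. In the steps of one class the same bonds change and the same ones share an atom; the members have at most 10 non-hydrogen atoms. The reactant `C[CH2:7][CH:3](O)[N:6](O)[CH:1]=O` is one open chain with no ring. N6 bears a hydroxyl group and two carbons, C3 and C1, and each of these carbons carries an oxygen. C3 bears a hydroxyl group, a hydrogen and C7, the methylene carbon of an ethyl group; C7 bears the methyl group of that ethyl group and two hydrogens. C1 is a formyl carbon, with a hydrogen and a double bond to oxygen. The ethyl group has to leave C3 and reach C1: C3-C7 breaks and C7-C1 forms. N6-C1 breaks, and C3-N6 rises to a double bond. At the saddle point C1, C3, C7 and N6 make up a ring of four atoms. The step starts from one molecule and ends with two. The products are propanal `C[CH2:7][CH:1]=O`, its aldehyde carbon C1 now bearing the ethyl group, and `O/[CH:3]=[N:6]/O`, in which C3 bears a hydroxyl group and a hydrogen and N6 a hydroxyl group across the new double bond. Counted from the minimum at the reactant end of the path: electronic energies, gas phase, geometries from B3LYP-D3(BJ)/def2-SVP throughout. This step's barrier is 85.6 kcal/mol at B3LYP-D3(BJ)/def2-SVP and 86.2 kcal/mol at ωB97M-V/def2-TZVP: it moves by +0.6 kcal/mol. That move has a median of +2.0 kcal/mol in its class (162 steps computed alike) and runs from -2.4 kcal/mol to +4.5 kcal/mol in eight of ten: this step lies inside that span. The class's median move, +2.0 kcal/mol, is smaller than the allowance, so it is the allowance that counts; for a next step computed alike expect the barrier at ωB97M-V/def2-TZVP within 4.4 kcal/mol of its barrier at B3LYP-D3(BJ)/def2-SVP plus the class's median: in the class itself that held for eight of ten or more of the steps. This step's own barriers, 85.6 kcal/mol at B3LYP-D3(BJ)/def2-SVP and 86.2 kcal/mol at ωB97M-V/def2-TZVP, differ by 0.6 kcal/mol; with the median added the sum reads 87.6 kcal/mol and misses by 1.4 kcal/mol: within the allowance; on this step the median added makes the miss larger, not smaller. The 162 steps counted include this step.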